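Start with what sits on the reacting atoms. The first partner, `C=C[C:2]#[N+:8][O-:6]`, is a nitrile oxide: C2 carries a vinyl group and is triply bonded to N8, which bears the formal positive charge, and O6 at the end bears the negative one. The second partner, `CN(C)/[CH:4]=[CH:3]/C=O`, is an alkene with different groups on its two carbons. C4 carries the dimethylamino group and C3 carries the aldehyde group, and the two groups are drawn trans across the double bond.

The product is `C=C[C:2]1=[N:8][O:6][C@@H:4](N(C)C)[C@@H:3]1C=O`, a five-membered ring made of C2, N8, O6, C4 and C3. Two new bonds are needed to close it. C2-C3 forms, which joins the vinyl-bearing carbon to the carbon next to the aldehyde. O6-C4 forms, which puts the oxygen on the carbon that holds the amine. Inside the partners, C2-N8 drops to a double bond and C3-C4 drops to a single bond. The vinyl, aldehyde and dimethylamino groups are drawn unchanged on both sides. At the saddle point the reacting atoms make a ring of five atoms.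

For someone planning this cycloaddition, the drawing leaves several things open. Do the two new bonds close as a pair, or one after the other? Where on the way from partners to ring does the top of the hill lie? How high is that hill?

Two conventions are needed to follow the path. For the bonds, by bond order is meant the Wiberg bond order in the IAO basis. For the energies, energies are given in electronic energy at B3LYP-D3(BJ)/def2-SVP in the gas phase, unless something else is named, and a barrier is counted from the complex of the two partners.

The place to look on the reactant side is the pair of gaps that have to close, carbon to carbon and oxygen to carbon. In the calculation, at 26% of the stretch of the path in which the bonds change the electronic energy at B3LYP-D3(BJ)/def2-SVP in the gas phase is 16.8 kcal/mol above the complex of the two partners, with C2-C3 at 2.18 Å (bond order 0.28), O6-C4 at 2.48 Å (0.14).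

How high is the hill? At the level of the geometry, the climb comes out as a barrier in electronic energy above the complex of the two partners at B3LYP-D3(BJ)/def2-SVP in the gas phase that comes to 17.0 kcal/mol. A single-point check on the same geometry returns a barrier in electronic energy above the complex of the two partners at ωB97M-V/def2-TZVP//B3LYP-D3(BJ)/def2-SVP in the gas phase that comes to 18.7 kcal/mol. As for its position, the transition state comes at 29% of the stretch of the path in which the bonds change.

Next comes the question of sequence, which matters here given the different groups on the two alkene carbons. The computed bond orders settle it: along the path O6-C4 lags behind C2-C3.

What remains is the product end of the path. The things to look at are again the two ring-closing contacts, the one from C2 and the one from O6, and where the energy stands against the starting complex. Close to the finished ring, at 96% of the stretch of the path in which the bonds change the electronic energy at B3LYP-D3(BJ)/def2-SVP in the gas phase is 12.0 kcal/mol below the complex of the two partners, with C2-C3 at 1.54 Å (bond order 0.94), O6-C4 at 1.64 Å (0.73).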